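What has to be made and broken to get from one side to the other in `Fc1ccc([C:5]#[N+:3][CH2-:7])cc1.C/[CH:9]=[CH:1]\C=O>>C[C@@H:9]1[CH2:7][N:3]=[C:5](c2ccc(F)cc2)[C@@H:1]1C=O`?

Two bonds have to be made, C5-C1 and C7-C9. As drawn, from left to right, this step is a 1,3-dipolar cycloaddition of a nitrile ylide to an alkene.

Start with the left side. The nitrile ylide is a chain of three atoms, C5, N3 and C7. C5 is tied to N3 by a triple bond and carries a benzene ring with a fluorine para to C5. N3 bears the formal positive charge. C7 is a methylene end, bonded to N3, and bears the formal negative charge. The alkene partner is an unsaturated aldehyde with four carbons, and its double bond is C1-C9. C1 carries the aldehyde group and one hydrogen. C9 carries a methyl group and one hydrogen, and the methyl and aldehyde groups are drawn on the same side of the double bond.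

On the right stands one neutral molecule, a pyrroline, whose five-membered ring holds C1, C5, N3, C7 and C9. The new bond C5-C1 joins the carbon with the aromatic ring to the carbon with the aldehyde group. The new bond C7-C9 joins the methylene end to the carbon with the methyl group. As for what is broken, no atom leaves a partner it held on the left. C1-C9 drops to a single bond. The triple bond of the ylide appears in the ring as a carbon-nitrogen double bond, an imine, and both formal charges are gone. C1 and C9 are drawn as stereocentres in the product.

A reaction energy is the difference between the separate, relaxed molecules of the two sides; the energies are electronic, in the gas phase; the two levels differ in how the energy is computed, not in the structures: the geometries are those of B3LYP-D3(BJ)/def2-SVP. At B3LYP-D3(BJ)/def2-SVP this step's reaction energy is -67.3 kcal/mol; at B3LYP-D3(BJ)/def2-TZVP it is -63.0 kcal/mol, a shift of +4.3 kcal/mol. For this class (262 counted steps), the median shift is +4.9 kcal/mol and eight of ten fall between +4.1 kcal/mol and +5.8 kcal/mol; among those counted, this step lies inside that span. As to a further step of the class, the reaction energy at B3LYP-D3(BJ)/def2-TZVP is estimated as the one at B3LYP-D3(BJ)/def2-SVP plus 4.9 kcal/mol, usually to within 0.9 kcal/mol (how far that span reaches from its median); that margin is on the change of level alone. Applied to this step, the rule turns -67.3 kcal/mol into -62.4 kcal/mol (plus 4.9 kcal/mol); at B3LYP-D3(BJ)/def2-TZVP the calculation gives -63.0 kcal/mol, a gap of 0.6 kcal/mol, inside the margin.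

How often such an estimate holds was counted on some computed cases of the class; for further cases it may hold less often.

B3LYP-D3(BJ)/def2-TZVP puts this step's reaction energy too high: on the same geometries ωB97M-V/def2-TZVP gives -75.3 kcal/mol.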